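Looking at `c1ccc([C:9]#[N+:1][S-:7])cc1.Fc1ccc([C:8]#[CH:4])cc1>>Fc1ccc(-[c:8]2[s:7][n:1][c:9](-c3ccccc3)[cH:4]2)cc1`, the forecaster reasoned that closing the ring would release a great deal of energy. As drawn, from left to right, this step is a 1,3-dipolar cycloaddition of a nitrile sulfide to an alkyne. Partner A is `[S-:7][N+:1]#[C:9]c1ccccc1`, which bears N1, S7 and C9, and partner B is `[CH:4]#[C:8]c1ccc(F)cc1`, which bears C4 and C8. As drawn, partner A is a chain of three atoms, C9, N1 and S7, with a phenyl group on C9, a formal positive charge on N1 and a formal negative charge on S7. Partner B ends in a triple bond between C4 and C8, and C8 carries the fluorophenyl ring. The product contains a five-membered ring with one sulfur and one nitrogen. Two bonds form, C9-C4 and S7-C8. Both C9-N1 and C4-C8 are drawn as triple bonds on the left and as ring bonds on the right.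

The forecaster reasoned that the sulfur end of partner A would carry a loose, polarizable lone pair. It reasoned too that the nitrogen-sulfur linkage would be weak. It concluded that partner A would be a soft dipole and that this softness would set the size of the barrier. For the geometry, the forecaster expected C9-C4 to be the tighter of the two contacts. It argued that C4 would be the more electron-rich site and that C9 would be the electrophilic end of the dipole. The forecaster reasoned that S7-C8 would stay longer, with a large sulfur bonding at longer range and the aryl group on C8 in the way. The forecaster judged that the energy released would make the transition state early.

The calculation begins with the geometry of the saddle point, which has a single imaginary frequency of 374i cm-1. On the course of the reaction, the path has a single stage. The optimised structure has a C9-C4 distance of 2.23 Å at the transition state; the forecast of 2.20 Å for C9-C4 came out 0.03 Å too short, which counts as a hit. The sulfur-carbon contact comes with an S7-C8 distance of 2.92 Å; the forecast of 2.55 Å for S7-C8 came out 0.37 Å too short. The path ends with a C9-C4 distance of 1.44 Å at the product end of the path and an S7-C8 distance of 1.74 Å. Turning to the motion across the saddle point, of the stretching of the two forming bonds in the imaginary mode, C9-C4 makes up 83%, and of the stretching of the two forming bonds in the imaginary mode, S7-C8 makes up 17%.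

Energies come next. Unless the sentence names something else, read every energy as electronic energy at ωB97M-V/def2-TZVP on geometries from B3LYP-D3(BJ)/def2-SVP in the gas phase and every barrier as measured from the separated molecules. For the step as a whole, the calculation arrives at a reaction energy of -85.9 kcal/mol between the separate, relaxed molecules of the two sides, in electronic energy at ωB97M-V/def2-TZVP//B3LYP-D3(BJ)/def2-SVP in the gas phase. The separate partners can be described by their frontier orbitals. Partner A has the HOMO of partner A at -5.7 eV at B3LYP-D3(BJ)/def2-SVP and the LUMO of partner A at -1.9 eV at B3LYP-D3(BJ)/def2-SVP. Partner B has the HOMO of partner B at -6.5 eV at B3LYP-D3(BJ)/def2-SVP and the LUMO of partner B at -1.1 eV at B3LYP-D3(BJ)/def2-SVP. Across the pair, the gap from the HOMO of partner A to the LUMO of partner B at B3LYP-D3(BJ)/def2-SVP, 4.6 eV, and the gap from the HOMO of partner B to the LUMO of partner A at B3LYP-D3(BJ)/def2-SVP, 4.6 eV, are about the same.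

The next question is how high the saddle point stands. One way to ask it splits the climb into the cost of deforming each partner and the interaction of the deformed pair. The 12.4 kcal/mol of electronic energy to distort partner A, the 6.7 kcal/mol of electronic energy to distort partner B and the electronic interaction energy of -12.2 kcal/mol between them add up to the barrier of 6.9 kcal/mol in electronic energy above the separated molecules at B3LYP-D3(BJ)/def2-SVP in the gas phase. For the height itself, one set of structures, the saddle point and the minima on both sides as optimised at B3LYP-D3(BJ)/def2-SVP, gives a barrier in electronic energy above the separated molecules in the gas phase of 6.9 kcal/mol at B3LYP-D3(BJ)/def2-SVP, 6.6 kcal/mol at PBE0-D3(BJ)/def2-SVP, 8.6 kcal/mol at PBE0-D3(BJ)/def2-TZVP, 11.3 kcal/mol at ωB97X-D/def2-SVP and 11.9 kcal/mol at ωB97M-V/def2-TZVP. The blind forecast of 10.0 kcal/mol for the barrier in electronic energy above the separated molecules at ωB97M-V/def2-TZVP//B3LYP-D3(BJ)/def2-SVP in the gas phase came out 1.9 kcal/mol too low, which counts as a hit.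

There remains the question of how far the reaction has travelled when it crosses the saddle point. Here charges are IAO charges and bond orders are Wiberg bond orders in the IAO basis, at B3LYP-D3(BJ)/def2-SVP. Between the partners, partner A has given up 0.03 e of charge at the transition state, and partner B has taken up 0.03 e of charge at the transition state. At the sulfur atom S7, the path starts with -0.11 e on S7 at the reactant end of the path and arrives at 0.02 e on S7 at the transition state. The two new bonds stand at a bond order of 0.26 for C9-C4 and a bond order of 0.17 for S7-C8. The two bonds drawn as triple bonds appear with a bond order of 2.14 for C9-N1 and a bond order of 2.57 for C4-C8. Measured along the whole path, C9-C4 stands at 21% of its change in bond order, and S7-C8 stands at 14% of its change in bond order. Over the pair, the two forming bonds have made 18% of their change in bond order on average. The blind forecast that the transition state would be early holds: the transition state is early.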